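`N#Cc1ccc([N:3]=[N+:6]=[N-:9])cc1.C[C:4]#[C:8]C(F)(F)F`

What happens to the barrier of this azide addition when the group on C8 is changed from trifluoromethyl to methoxy?

Let us begin with the drawing: `N#Cc1ccc([N:3]=[N+:6]=[N-:9])cc1.C[C:4]#[C:8]C(F)(F)F>>C[c:4]1[n:3](-c2ccc(C#N)cc2)[n:6][n:9][c:8]1C(F)(F)F`. The azide `N#Cc1ccc([N:3]=[N+:6]=[N-:9])cc1` carries an aryl ring on N3, and that ring bears a cyano group para to the azide. N9 is the terminal nitrogen and has no substituent. In the alkyne `C[C:4]#[C:8]C(F)(F)F`, C4 carries a methyl group and C8 carries the trifluoromethyl group. The other alkyne, `CO[C:8]#[C:4]C`, keeps the methyl group on C4 and has a methoxy group on C8. Two bonds form, N3-C4 and N9-C8. The change therefore sits directly on an atom that gains a bond.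

Before any numbers, consider what a forecaster made of these structures. The forecaster reasoned that the methoxy group would make the triple bond electron-rich and strongly polarized, with C8 as its electrophilic end. It reasoned that N9 would be the electrophilic end of the azide, so joining N9 to C8 should be a costly mismatch. The forecaster expected the polarity to be reversed in the trifluoromethyl alkyne, with C4 as the electrophilic end. The forecaster judged that the same two bonds would then form in the matched orientation. The forecaster expected the trifluoromethyl member to have the lower barrier, and it guessed a size for the gap.

Unless something else is named, barriers are counted from the separated molecules and given in electronic energy, in the gas phase, at ωB97M-V/def2-TZVP//B3LYP-D3(BJ)/def2-SVP. The blind forecast that the trifluoromethyl member would have the lower barrier holds: the barrier in electronic energy above the separated molecules at ωB97M-V/def2-TZVP//B3LYP-D3(BJ)/def2-SVP in the gas phase for the trifluoromethyl member, 19.1 kcal/mol, is lower than that for the methoxy member, 22.4 kcal/mol. The size of the gap: the blind forecast of 3.0 kcal/mol for the gap by which the trifluoromethyl member would lie below the other, both barriers taken in electronic energy above the separated molecules at ωB97M-V/def2-TZVP//B3LYP-D3(BJ)/def2-SVP in the gas phase, came out 0.3 kcal/mol too small, which counts as a hit. Read from one member to the other, the barrier in electronic energy above the separated molecules at ωB97M-V/def2-TZVP//B3LYP-D3(BJ)/def2-SVP in the gas phase of the methoxy member lies 3.3 kcal/mol above that of the trifluoromethyl member. A second pair of barriers stands beside these: the barrier in electronic energy above the separated molecules at B3LYP-D3(BJ)/def2-SVP in the gas phase for the trifluoromethyl member, 13.7 kcal/mol, is lower than that for the methoxy member, 15.5 kcal/mol.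

Now look inside the two transition states. The charges are IAO charges and the bond orders are of Wiberg's kind, in the IAO basis, at B3LYP-D3(BJ)/def2-SVP. The group stands on C8. The next bond to ask about is N9-C8. In the optimised structures, the two members are about the same in the N9-C8 distance and the charge on N3, all at the transition state. The other new bond is N3-C4, and here N3-C4 at the transition state of the trifluoromethyl member, 2.29 Å, is shorter than that bond at the transition state of the methoxy member, 2.34 Å. Within the first member, N9-C8 at the transition state of the trifluoromethyl member, 2.10 Å, is shorter than N3-C4, 2.29 Å. Even so, at the transition state of the trifluoromethyl member, N9-C8 and N3-C4 are about equally far along. Within the second member, N9-C8 at the transition state of the methoxy member, 2.12 Å, is shorter than N3-C4, 2.34 Å. For both structures on the path, the transition state is early in both members.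

The step ends in `Cc1c(C(F)(F)F)nnn1-c1ccc(C#N)cc1` and `COc1nnn(-c2ccc(C#N)cc2)c1C`, and the reaction energy in electronic energy between the separate, relaxed molecules of the two sides at ωB97M-V/def2-TZVP//B3LYP-D3(BJ)/def2-SVP in the gas phase for the methoxy member, -79.0 kcal/mol, is lower than that for the trifluoromethyl member, -71.5 kcal/mol.

Back at the transition states, take the charges atom by atom. At C8, the carbon that carries the changed group, the charge on C8 at the transition state of the methoxy member, 0.12 e, is more positive than that at the transition state of the trifluoromethyl member, -0.13 e. At its partner in the triple bond, the charge on C4 at the transition state of the trifluoromethyl member, 0.05 e, is more positive than that at the transition state of the methoxy member, -0.06 e. On the azide side, the charge on N9 at the transition state of the methoxy member, -0.15 e, is more negative than that at the transition state of the trifluoromethyl member, -0.10 e.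

Does the charge on N9 at the transition state go along with the barrier here?

In this pair the lower barrier in electronic energy above the separated molecules at ωB97M-V/def2-TZVP//B3LYP-D3(BJ)/def2-SVP in the gas phase goes with the less negative charge on N9 at the transition state.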